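Start with what sits on the reacting atoms in `[CH:8]#[N+:3][NH-:7].C[C:2](CO)=[CH2:5]>>C[C@@:2]1(CO)[NH:7][N:3]=[CH:8][CH2:5]1`. What do you see on the left? You see a chain of three atoms, C8, N3 and N7. C8 is a terminal carbon with one hydrogen and a triple bond to N3. N3 bears a positive formal charge and carries no hydrogen. N7 bears a negative formal charge and carries one hydrogen.

Now take the other partner, `C[C:2](CO)=[CH2:5]`. Its double bond joins C5, a methylene end with two hydrogens, to C2. Where are the substituents? Both sit on C2: a methyl group and a hydroxymethyl group. C5 carries hydrogens alone.

Which atoms end up joined? Read the product, `C[C@@:2]1(CO)[NH:7][N:3]=[CH:8][CH2:5]1`. C8 is bonded to C5 and N7 is bonded to C2, so C8-C5 and N7-C2 are the two new bonds. Both form in the same step. And what happens to the bonds that were already there? C8-N3 drops to a double bond, and C5-C2 drops to a single bond. The drawn product carries no formal charges.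

Walk round the product and you pass C2, N7, N3, C8 and C5, then return to C2: a ring of five atoms. Where are the hydrogens? One stays on C8, one stays on N7, and two stay on C5. The methyl and hydroxymethyl groups stay on C2, which has four different neighbours in the product and is drawn with one configuration. The hydroxyl group takes part in none of the bonds that change.

At the saddle point, the reacting atoms form a ring of five atoms. How high is that saddle point?

Energies are electronic, at B3LYP-D3(BJ)/def2-SVP; the barrier is counted from the complex of the two partners; each number in a solvent rests on single points at the gas-phase geometries and is set against the gas phase; 0.5 kcal/mol or less counts as about the same. The calculation gives this step a barrier of 9.3 kcal/mol in the gas phase. The conductor-like model raises the barrier by 1.6 kcal/mol in acetonitrile and raises it by 0.9 kcal/mol in toluene. SMD raises the barrier by 1.2 kcal/mol in acetonitrile and raises it by 0.4 kcal/mol in toluene: the second counts as about the same as in the gas phase. The conductor-like model and SMD lie within 0.5 kcal/mol of each other in the barrier, for each solvent. The charges are IAO charges. As drawn, the labelled atoms are the chain C8, N3 and N7 and the double-bond carbons C2 and C5; at them C8-C5 and N7-C2 form, C8-N3 drops to a double bond and C5-C2 drops to a single bond. Signs aside, the labelled atoms bear 0.15 e less charge at the transition state than at the reactant end of the path. Of every 100 of the 7,221 steps computed alike whose labelled atoms bear over 0.10 e less charge, signs aside, at the transition state, acetonitrile in the conductor-like model lowers the barrier in 31, leaves it about the same in 37 and raises it in 32: this step is one of the 32 with the higher barrier; in SMD acetonitrile raises this step's barrier.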